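Which groups sit on the reacting atoms, and which sit next to them? The reaction as drawn is `C/C(OC(C)(C)C)=[C:3]1/[CH2:5][C:6](=O)[O:2]1>>CC(OC(C)(C)C)=[C:3]=[O:2].O=[C:6]=[CH2:5]`. The step drawn here, read from left to right, is a [2+2] cycloreversion of a 4-alkylidene beta-lactone to two ketenes.

What does the reactant hold? It holds a ring of four atoms, running C3, C5, C6, O2 and back to C3, and all four ring bonds are drawn single. C3 bears no hydrogen. It is bonded to C5 and to O2, and a double bond leads out of the ring to an alkene carbon. That outer carbon carries a methyl group and a tert-butoxy group, so both groups stand one atom away from C3. C5 is a methylene carbon with two hydrogens, bonded to C3 and C6. C6 also bears no hydrogen, and it carries a carbonyl oxygen outside the ring. O2 links C6 to C3, so C6, its carbonyl oxygen and O2 make up the ester group of the ring.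

Which bonds change? Two ring bonds break: C5-C3 and C6-O2. These two share no atom, and they lie on opposite sides of the ring. The other two ring bonds stay in place: O2-C3 rises to a double bond, and C5-C6 rises to a double bond.

What comes out? The ring is gone and two molecules stand in its place. In `CC(=[C:3]=[O:2])OC(C)(C)C`, C3 bears two double bonds, one to O2 and one to the carbon with the methyl and tert-butoxy groups. In `[CH2:5]=[C:6]=O`, C6 bears two double bonds, one to its carbonyl oxygen and one to C5, which is now a methylene end.

Both barriers are electronic energies in the gas phase, counted from the reactant at its lowest located minimum, on geometries from B3LYP-D3(BJ)/def2-SVP. This step's barrier reads 50.3 kcal/mol at B3LYP/def2-SVP and 48.3 kcal/mol at B3LYP-D3(BJ)/def2-SVP, a move by -2.0 kcal/mol. For that change the class's median is -1.3 kcal/mol over 55 steps computed alike; eight of ten lie between -1.8 kcal/mol and -0.9 kcal/mol; this step lies under the lower end of that span. What to allow for on a next step of this class computed alike: 0.5 kcal/mol around the barrier at B3LYP/def2-SVP with the class's median added, as in eight of ten or more of these steps. This step's own sum, 49.0 kcal/mol, misses its barrier at B3LYP-D3(BJ)/def2-SVP by 0.7 kcal/mol: more than the allowance; with nothing added the two barriers lie 2.0 kcal/mol apart; this step is one of the 55 steps counted.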